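`COC(=O)C[C:2]#[N+:8][S-:3].c1csc([C:5]#[CH:1])c1>>COC(=O)C[c:2]1[n:8][s:3][c:5](-c2cccs2)[cH:1]1`

`COC(=O)C[C:2]#[N+:8][S-:3].c1ccc([C:5]#[CH:1])nc1>>COC(=O)C[c:2]1[n:8][s:3][c:5](-c2ccccn2)[cH:1]1`

As drawn, from left to right, either reaction is a 1,3-dipolar cycloaddition of a nitrile sulfide to an alkyne.

The single change between the two structures is the group on C5: a 2-thienyl group in the 2-thienyl member, a 2-pyridyl group in the 2-pyridyl member. The nitrile sulfide is the same in both members: C2 is triply bonded to N8, N8 carries a positive formal charge, S3 carries a negative one, and C2 bears a methylene carbon that leads on to a methyl ester group. The alkyne partner is terminal, with a triple bond between C1 and C5; C1 carries hydrogen and C5 carries the varied group. In each reaction, two bonds form: C2-C1 and S3-C5. No bond is drawn as breaking: C2-N8 and C1-C5, triple bonds in the reactants, remain as ring bonds of the product, and N8 stays joined to S3. The varied group sits on a reacting atom, C5 being one end of the new S3-C5 bond. The 2-thienyl group is a five-membered ring holding one sulfur atom, the 2-pyridyl group a six-membered ring holding one nitrogen atom; in each, the ring carbon attached to the alkyne stands next to that heteroatom. Each product is an isothiazole, a five-membered ring of three carbons, one nitrogen and one sulfur. Its ring runs C2, N8, S3, C5, C1, with the methylene carbon and its ester group on C2, hydrogen on C1, and the 2-thienyl or 2-pyridyl group on C5.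

No lower barrier is named where the two lie within 1.0 kcal/mol; both kinds of energy are computed on one set of geometries, optimised at B3LYP-D3(BJ)/def2-SVP, with the harmonic frequencies from there; the numbers compared are barriers at B3LYP-D3(BJ)/def2-SVP in the gas phase; the zero of both barriers is the separated molecules; a free energy here means 298.15 K and an ideal gas at 1 atm for every molecule; at the saddle point the two molecules move as one: of two molecules' translation and rotation only one molecule's is left, and the free energy counts that loss where the electronic energy does not.

The 2-thienyl member's barrier stands at 4.8 kcal/mol and the 2-pyridyl member's at 3.2 kcal/mol in electronic energy: the 2-pyridyl member has the lower barrier, by 1.6 kcal/mol.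

In free energy the barrier is 17.3 kcal/mol for the 2-thienyl member and 16.8 kcal/mol for the 2-pyridyl member; the gap, 0.5 kcal/mol, is too close to call.

Going from electronic energy to free energy, the barrier of the 2-thienyl member moves by +12.5 kcal/mol, that of the 2-pyridyl member by +13.6 kcal/mol: the gap (the 2-pyridyl member's barrier less the 2-thienyl member's) goes from -1.6 kcal/mol to -0.5 kcal/mol and so moves by 1.1 kcal/mol.

With 343 pairs of 273 reactions of this class counted, the same change of the kind of energy moves a barrier by 11.8 kcal/mol in the median and a pair's gap by 0.4 kcal/mol, sizes without sign; eight of ten gaps move by 1.0 kcal/mol or less; counted over the 116 pairs whose gap is called in electronic energy: the same order in free energy in 84, the other order in none, too close to call in 32; the count takes in this pair too.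

If a further pair of this class is in question, the gap in free energy is estimated as the gap in electronic energy, plus or minus 1.0 kcal/mol in eight cases of ten; a barrier by itself moves by 11.8 kcal/mol in the median, at least twice as far as a gap (0.4 kcal/mol); the 1.0 kcal/mol comes from the spread of the gaps' moves and says nothing of the error of the harmonic treatment.

The gap of this pair moves by 1.1 kcal/mol, which lies beyond the 1.0 kcal/mol that covers eight cases of ten; the 2-pyridyl member has the lower barrier in electronic energy; in free energy the two are too close to call.

How often such an estimate holds was counted on some computed cases of the class; for further cases it may hold less often.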